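Here is the reaction as drawn, and you start by reading the groups off it: `CCC[C:2](=[C:10]=[O:5])[C:3](C)=[O:8].C[C:1]#[C:4]C>>CCC[c:2]1[c:10](=[O:5])[c:4](C)[c:1](C)[o:8][c:3]1C`. What do you see at C2? A propyl group and two carbon neighbours: C10, the ketene carbon that carries O5, and C3, the carbonyl carbon of an acetyl group. C10 carries nothing beyond C2 and O5. C3 carries a methyl group, is double-bonded to O8 and is joined to C2 by a single bond. The molecule `CCC[C:2](=[C:10]=[O:5])[C:3](C)=[O:8]` thus holds a ketene unit and a ketone carbonyl on one and the same carbon, C2. And the other molecule? In `C[C:1]#[C:4]C`, C1 and C4 are joined by a triple bond, and each carries one methyl group. None of the reacting carbons carries a hydrogen.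

As drawn, from left to right, this step is a [4+2] cycloaddition of an alpha-oxoketene with an alkyne to a 4H-pyran-4-one.

Which atoms of the oxoketene meet the alkyne? Count along the chain O8, C3, C2, C10: that makes four atoms, with O8 and C10 at its ends. These two ends take up the two alkyne carbons, O8 at C1 and C10 at C4. Both alkyne ends carry the same group, so the drawn product is the same whichever carbon meets O8. Two bonds form, O8-C1 and C10-C4, and no bond breaks as drawn.

What happens to the bonds in between? O8-C3 drops to a single bond. C3-C2 rises to a double bond. C2-C10 drops to a single bond. C1-C4 drops from a triple to a double bond. C10-O5 is drawn as a double bond on both sides, and in the product it is the carbonyl group of the ring.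

Now look at that product, `CCC[c:2]1[c:3](C)[o:8][c:1](C)[c:4](C)[c:10]1=[O:5]`. It has a six-membered ring of five carbons and one oxygen. Walk round it from O8 and you pass C1 with its methyl group, C4 with its methyl group, C10 with O5 on it, C2 with its propyl group and C3 with its methyl group, and you are back at O8. That is the whole change as drawn: two new bonds, a ring closed, and the methyl and propyl groups carried along on their carbons.

At B3LYP-D3(BJ)/def2-SVP in the gas phase: electronic energies, counted from the complex of the two partners; a bond's progress is the share made of its change in Wiberg bond order between the path's two ends. The barrier comes to 21.1 kcal/mol, the reaction energy to -58.1 kcal/mol. At the saddle point O8-C1 measures 2.41 Å (bond order 0.10) and C10-C4 measures 1.86 Å (bond order 0.47). At the saddle point the two forming bonds have come 27% of their way on the mean; its class, 102 steps computed alike, has a median of 24%, with eight of ten from 15% to 27%: this step lies at the upper edge of that span, within a point of its end. Up to a reaction energy of -58.8 kcal/mol, their median, these steps make up the more downhill half, with saddle points at a median of 21%; the other half at 26%: in this class the bonds have come less far at the saddle points of the more downhill steps; this step is of the less downhill half. Over 116 classes computed alike the classes' saddle points lie at a median of 27% in the most downhill third of the classes, by their median reaction energies (-107.7 kcal/mol to -31.9 kcal/mol), of 40% in the middle third and of 51% in the third at the uphill end (-6.0 kcal/mol to +37.8 kcal/mol); this step's class, at -58.8 kcal/mol, stands in the first third; for related steps textbooks know this direction, the more downhill the earlier the saddle point, as the Hammond postulate. Over the steps of this step's class the bond in O8-C1's place is the further along at the saddle point in 0 of every 100, the one in C10-C4's place in 81; in 19 the two are level or no call can be made; in this step C10-C4 is the further along. Eight of ten or more of the steps of this step's class keep within 9 points of its median; allow for as much on a next step of the class; less far the more downhill that next step is.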